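We begin with the drawing: `FC(F)[C:6]#[N+:4][S-:8].COC(=O)O[CH:5]=[C:3](C)C>>COC(=O)O[C@H:5]1[S:8][N:4]=[C:6](C(F)F)[C:3]1(C)C`. On the left stand `FC(F)[C:6]#[N+:4][S-:8]` and `COC(=O)O[CH:5]=[C:3](C)C`. C6 carries the difluoromethyl group, and C6 is an atom that gains a bond: in the chain of C6, N4 and S8, C6-C3 forms at one end and S8-C5 forms at the other. The hydrogen member differs at that one spot, with a hydrogen on C6 in `[CH:6]#[N+:4][S-:8]`. On the alkene, C5 holds the carbonate oxygen and C3 holds two methyl groups. The product `COC(=O)O[C@H:5]1[S:8][N:4]=[C:6](C(F)F)[C:3]1(C)C` has a five-membered ring, with the difluoromethyl group on C6 and the two methyl groups on the neighbouring C3.

What should the new group do to the barrier? The forecaster reasoned that C3 would be the nucleophilic end of the alkene and C6 the electrophilic end of the dipole. It argued that the filled alkene orbital would feed the empty dipole orbital. The difluoromethyl group on C6 should pull that empty orbital down and make C6 a better electrophile. The forecaster expected the size of the group beside C3 to take back part of that gain. The forecaster concluded that the electronic gain would outweigh this cost. It concluded that the difluoromethyl member would have the lower barrier by a stated margin.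

Barriers are counted from the separated molecules; unless something else is named they are given in electronic energy, in the gas phase, at ωB97M-V/def2-TZVP//B3LYP-D3(BJ)/def2-SVP. On the direction of the effect, the blind forecast that the difluoromethyl member would have the lower barrier holds: the barrier in electronic energy above the separated molecules at ωB97M-V/def2-TZVP//B3LYP-D3(BJ)/def2-SVP in the gas phase for the hydrogen member, 11.3 kcal/mol, is higher than that for the difluoromethyl member, 8.2 kcal/mol. The blind forecast of 2.0 kcal/mol for the gap by which the difluoromethyl member would lie below the other, both barriers taken in electronic energy above the separated molecules at ωB97M-V/def2-TZVP//B3LYP-D3(BJ)/def2-SVP in the gas phase, came out 1.1 kcal/mol too small, which counts as a hit. In the calculation, the barrier in electronic energy above the separated molecules at ωB97M-V/def2-TZVP//B3LYP-D3(BJ)/def2-SVP in the gas phase of the difluoromethyl member lies 3.1 kcal/mol below that of the hydrogen member.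

Two further comparisons belong on the board. The barrier in electronic energy above the separated molecules at B3LYP-D3(BJ)/def2-SVP in the gas phase for the difluoromethyl member, 1.7 kcal/mol, is lower than that for the hydrogen member, 6.2 kcal/mol. And where does the step end? The reaction energy in electronic energy between the separate, relaxed molecules of the two sides at ωB97M-V/def2-TZVP//B3LYP-D3(BJ)/def2-SVP in the gas phase for the hydrogen member, -52.9 kcal/mol, is higher than that for the difluoromethyl member, -60.7 kcal/mol.

Now we look at each member's transition state. Bond orders are Wiberg bond orders in the IAO basis and charges are IAO charges, at B3LYP-D3(BJ)/def2-SVP. The transition state is early in both members. The two members are about the same in the mean share of their change in bond order that the two forming bonds have made, the charge on C3, the charge on C5 and the synchronicity, all at the transition state. We go to the atom that carries the change, and the calculation has this for C6: the charge on C6 at the transition state of the hydrogen member, -0.05 e, is more negative than that at the transition state of the difluoromethyl member, 0.04 e. The other end of the chain is S8, and we write its two charges beside those. The charge on S8 at the transition state of the hydrogen member, -0.02 e, is more negative than that at the transition state of the difluoromethyl member, 0.03 e.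

Does the charge on S8 at the transition state go along with the barrier here?

In this pair the lower barrier in electronic energy above the separated molecules at ωB97M-V/def2-TZVP//B3LYP-D3(BJ)/def2-SVP in the gas phase goes with the more positive charge on S8 at the transition state.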